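How high is the barrier of the step below, and what does "the barrier" mean for it? The reaction as drawn is `c12c(C)nn(c2[n:5]cc(CCCO)c1)C.Fc1ccc(cc1)[CH2:4][Br:2]>>c12c(c(C)nn2C)cc(CCCO)c[n+:5]1[CH2:4]c1ccc(F)cc1.[Br-:2]`. N5 is a ring nitrogen with no substituent. One of its ring neighbours is the fusion carbon, which also bears the ring nitrogen with the methyl group; the other is an unsubstituted ring carbon, whose next neighbour carries a three-carbon chain ending in a hydroxyl group. C4 is a methylene carbon bearing Br2 and a benzene ring with fluorine para to C4. N5-C4 forms and C4-Br2 breaks. In the product, N5 carries a positive formal charge and Br2 is a bromide anion. In kind, the step is a halide displacement at carbon by the ring nitrogen of a pyridine-type heteroarene.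

How high does the saddle point between these two sides lie? Which kind of energy does that number carry, and from which zero is it counted?

Values are gas-phase electronic energy, measured from the separated molecules, unless said otherwise. A neural network potential named OrbMol v2 produced both geometries and energies. The calculation gives the step a barrier of 23.6 kcal/mol in electronic energy above the separated molecules. The path started from a single initial conformer.

Next comes the kind of energy, and the step from bare electronic energy goes to free energy with its low modes treated after Grimme. In that treatment each vibration's entropy lies between that of a harmonic oscillator and that of a free rotor, the softer vibration standing closer to the rotor, while zero-point energy and enthalpy stay harmonic. The barrier counted from the separated molecules climbs by 15.1 kcal/mol as free energy (298 K, 1 atm, low modes treated after Grimme) replaces electronic energy. The step then carries a barrier of 38.7 kcal/mol in free energy above the separate molecules.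

From where is the barrier counted? Two partners offer two zeros: the separate molecules, or the two bound together in one minimum. With the second zero this step carries a barrier of 31.1 kcal/mol in electronic energy above the partners' complex. The electronic barrier is 7.5 kcal/mol higher from the complex of the two partners than from the isolated molecules. Turning to free energy, the same saddle point carries a barrier of 33.2 kcal/mol in free energy above the complex of the two partners. The potential imitates ωB97M-V in def2-TZVPD.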